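`[H]/N=[C:6]([N:5]=[O:2])/[CH:4]=C/N`

Student: How high is the barrier when C4 moves from C6 onto N5 in `[H]/N=[C:6](/[CH:4]=C/N)[N:5]=[O:2]`, and what does the transition state look like?

Tutor: Let me begin where a forecaster who saw only the drawn structures began. The forecaster pictured the step as a shift of a carbon atom to the neighbouring atom, with C4 expected to bridge C6 and N5 on its way across. The forecaster reasoned that the migrating group, a vinyl group with an amino group at its other end, should be rich in electrons and should migrate readily. It thought that the nitroso nitrogen should be poor in electrons and could pass charge on to O2, which should make the shift cheaper still. The forecaster argued that a shift of this kind would ask for a limited reorganisation of the electrons, and the barrier it guessed was set accordingly. For the geometry the forecaster expected both changing bonds to be stretched beyond ordinary single bonds, with the new bond expected to be slightly the longer of the two. From that balance the forecaster concluded that the bridge would be almost symmetric and that the transition state should be called central.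

Now read the structures yourself. The reactant is `[H]/N=[C:6]([N:5]=[O:2])/[CH:4]=C/N` and the product is `[NH+]#[C:6][N:5]([O-:2])/[CH:4]=C/N`. In the reactant C6 carries three things: the imine nitrogen, the nitroso group through N5, and the vinyl chain through C4. In the product C4 sits on N5, O2 is drawn as an oxide, and C6 keeps only its two nitrogen neighbours. So C4-N5 forms and C6-C4 breaks, while N5-O2 drops to a single bond and the bond from C6 to the imine nitrogen rises from double to triple. At the saddle point C4, N5 and C6 make up a three-membered ring, and O2 stands outside it.

Geometry comes next. The bond that has to go starts out, in the optimised structure, as C6-C4 measuring 1.44 Å at the reactant end of the path. At the saddle point the calculation finds C6-C4 measuring 1.71 Å at the transition state. The forecast of 1.80 Å for C6-C4 was 0.09 Å too long, which counts as a hit. Turn to the other side of the bridge, where the same structure has C4-N5 measuring 1.51 Å. On this distance, the forecast of 1.85 Å for C4-N5 was 0.34 Å too long. For reference, the finished bond appears as C4-N5 measuring 1.43 Å at the product end of the path.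

How far have the electrons followed the atoms? A word on the measures: the bond orders are of Wiberg's kind, in the IAO basis and the charges are IAO charges, at B3LYP-D3(BJ)/def2-SVP. The three-membered ring shows a bond order of 0.80 for C4-N5 at the transition state and a bond order of 0.54 for C6-C4. Counted as progress, C4-N5 has made 80% of its change in bond order, and C6-C4 has made 53% of its change in bond order. The two forming and breaking bonds have made 66% of their change in bond order on average. As for where the saddle point lies along the path, the blind forecast that the transition state would be central does not hold: the transition state is late.

Apart from the imine bond, which becomes triple in the drawing, two more bonds take part by their computed orders. The ring's third side has a bond order of 1.26 for C6-N5 at the transition state, and the bond to the oxygen outside the ring has a bond order of 1.22 for N5-O2. Also, the path runs in one stage.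

Finally the energies, which is what you asked about. Here is the convention: the level is ωB97M-V/def2-TZVP//B3LYP-D3(BJ)/def2-SVP in the gas phase and the energies are given in electronic energy, unless something else is named; a barrier is counted from the minimum at the reactant end of the path. The product end is reached with a reaction energy in electronic energy between the minima at the two ends of the path at ωB97M-V/def2-TZVP//B3LYP-D3(BJ)/def2-SVP in the gas phase that comes to 33.0 kcal/mol. The climb to the saddle point comes out as a 62.9 kcal/mol barrier in electronic energy above the minimum at the reactant end of the path at ωB97M-V/def2-TZVP//B3LYP-D3(BJ)/def2-SVP in the gas phase. The blind forecast of 32.0 kcal/mol for the barrier in electronic energy above the minimum at the reactant end of the path at ωB97M-V/def2-TZVP//B3LYP-D3(BJ)/def2-SVP in the gas phase was 30.9 kcal/mol too low.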